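How high is the barrier for `c1(ccc2CN(C(=O)c3n(C)c4c(c3)cc([C:6]#[CH:3])nc4)CCc2c1)CN(C)C.c1cc(ccc1F)C[N:5]=[N+:9]=[N-:8]>>[n:8]1[c:6](-c2cc3cc(C(N4Cc5c(CC4)cc(CN(C)C)cc5)=O)n(c3cn2)C)[cH:3][n:5](Cc2ccc(F)cc2)[n:9]1`, and how far apart are the reacting atoms at the saddle point?

The forecaster's first thought on seeing these structures was that the azide would add across the carbon-carbon triple bond in one step. The drawing shows a cycloaddition of an azide to a terminal alkyne that gives the 1,4-triazole.

Let us take the barrier first, as the forecaster did. The forecaster reasoned that the main cost would be bending both the azide and the alkyne out of linearity. It judged that breaking the pi framework would gain little at first. The forecaster argued that the electron-poor ring on C6 should lower the acceptor orbital of the alkyne and that it should conjugate with the developing bonds. The forecaster expected this to help modestly. It assumed that dispersion attraction between the two molecules in the gas phase should trim the barrier too. The fluorobenzyl group was thought to matter little, because the forecaster pictured it as insulated by the methylene group. The forecaster expected the distant amide and amine groups to hardly matter. The forecaster concluded that these effects should bring the barrier somewhat below that of simple alkyl azides with simple alkynes.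

Now the geometry, again as a forecast. The forecaster reasoned that N5 should bond ahead of N8. It argued that the azide was bent at the N5 end and that its highest occupied orbital had useful density there. It thought that C3 could approach N5 closely with only a hydrogen on it. The forecaster expected the aryl group on C6 to hinder that carbon, so the C6-N8 bond should lag. The forecaster concluded that C3-N5 should be the shorter forming bond at the transition state and that C6-N8 should be the longer.

A word on the calculation comes next: the zero is the isolated molecules, in gas-phase electronic energy. Both geometries and energies were obtained with OrbMol v2 (a neural network potential). The potential stands in for ωB97M-V with def2-TZVPD. Geometries and energies both carry a correction from a small network taught on similar steps at the potential's target DFT level.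

Take the energy question first. The calculation arrives at a barrier of 19.4 kcal/mol. The blind guess of 18.0 kcal/mol for the barrier was 1.4 kcal/mol too low. For the whole step, the calculation returns a -78.1 kcal/mol reaction energy between the separate, relaxed molecules of both sides. One starting conformer lies behind the barrier.

Turn now to the bonds, where one convention applies: the charges and the Wiberg bond orders were taken from GFN2-xTB. The saddle point shows C3-N5 with a bond order of 0.25 at the saddle point and C6-N8 with a bond order of 0.23. Beside them stand C3-C6 with a bond order of 2.55, N5-N9 with a bond order of 1.46 and N9-N8 with a bond order of 2.10.

What about the distances? The finished triazole ring has C3-N5 measuring 1.35 Å at the end of the path and a C6-N8 distance of 1.36 Å at the product end. The optimised saddle point has C3-N5 measuring 2.11 Å. The guess of 2.06 Å for C3-N5 was 0.05 Å too short. For the other new bond, the same structure has C6-N8 measuring 2.23 Å in the transition structure. The guess of 2.29 Å for C6-N8 came out 0.06 Å too long.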